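In `O=[N+]([O-])/[C:2](=[CH:1]\CCC[CH:6]=[CH2:3])[CH:7]=[CH2:4]>>O=[N+]([O-])[C:2]1=[CH:7][CH2:4][CH2:3][C@@H:6]2CCC[C@H:1]21`, a nitro group sits on C2, which is double-bonded to C1 and joined to C7. C7 carries a double bond to the methylene end C4. C1 carries a chain of three methylene groups, and this chain ends at C6, which is double-bonded to the methylene end C3.

As drawn, from left to right, this step is an intramolecular Diels-Alder reaction.

Which bonds change? C1-C6 forms and C4-C3 forms. C1-C2 drops to a single bond, C7-C4 drops to a single bond, C6-C3 drops to a single bond, and C2-C7 rises to a double bond. The product has a six-membered ring fused to a five-membered ring, and the path followed here is the trans one.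

What height should the barrier have? The forecaster reasoned that the nitro group would drain electron density from the diene. It reasoned that the alkene would be a poorly matched partner with only alkyl groups on it. It thought the tether would lower the effective barrier by holding the pieces together. It expected the short tether to be stretched in the trans arrangement and to cost energy at the saddle point.

How far should the step fall? The forecaster reasoned that trading two pi bonds for two sigma bonds would release a great deal of energy. It expected the lost diene conjugation to be partly repaid by the conjugation of the nitro group with the new double bond. It expected the five-membered ring and the trans junction to cost little.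

For every number that comes now, the level is ωB97M-V/def2-TZVP//B3LYP-D3(BJ)/def2-SVP in the gas phase, the energies are given in electronic energy and a barrier is counted from the reactant at its lowest located minimum, unless something else is named. The climb to the saddle point comes out as a barrier of 24.4 kcal/mol in electronic energy above the reactant at its lowest located minimum at ωB97M-V/def2-TZVP//B3LYP-D3(BJ)/def2-SVP in the gas phase. The blind forecast of 27.0 kcal/mol for the barrier in electronic energy above the reactant at its lowest located minimum at ωB97M-V/def2-TZVP//B3LYP-D3(BJ)/def2-SVP in the gas phase came out 2.6 kcal/mol too high.

Does the kind of energy change that figure? Zero-point energy brings a barrier of 25.1 kcal/mol in electronic energy with zero-point energy above the reactant at its lowest located minimum at ωB97M-V/def2-TZVP//B3LYP-D3(BJ)/def2-SVP in the gas phase. The enthalpy of activation is the difference in enthalpy between the saddle point and the reactant. The calculation has a barrier of 23.8 kcal/mol in enthalpy above the reactant at its lowest located minimum at ωB97M-V/def2-TZVP//B3LYP-D3(BJ)/def2-SVP in the gas phase. Next comes a barrier of 27.4 kcal/mol in free energy (harmonic, 1 atm) above the reactant at its lowest located minimum at ωB97M-V/def2-TZVP//B3LYP-D3(BJ)/def2-SVP in the gas phase. The treatment of the low modes gives a barrier of 26.7 kcal/mol in free energy (low modes after Grimme, 1 atm) above the reactant at its lowest located minimum at ωB97M-V/def2-TZVP//B3LYP-D3(BJ)/def2-SVP in the gas phase.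

What do other levels make of the same geometries? Keeping the structures of the saddle point and of the minima on both sides as B3LYP-D3(BJ)/def2-SVP gave them, the barrier in electronic energy above the reactant at its lowest located minimum in the gas phase is 19.5 kcal/mol at B3LYP-D3(BJ)/def2-SVP, 23.6 kcal/mol at B3LYP/6-31G(d), 24.5 kcal/mol at ωB97X-D/6-311+G(d,p), 22.9 kcal/mol at ωB97X-D/def2-SVP and 24.4 kcal/mol at ωB97M-V/def2-TZVP. Taking one of them alone, going from B3LYP-D3(BJ)/def2-SVP to ωB97X-D/6-311+G(d,p)//B3LYP-D3(BJ)/def2-SVP, in electronic energy in the gas phase, raises the barrier, counted from the reactant at its lowest located minimum, by 5.0 kcal/mol.

What does a continuum around the molecule do? Going from the gas phase to the SMD (solvation model based on density) continuum model of acetonitrile at B3LYP-D3(BJ)/def2-SVP, in electronic energy, moves the barrier, counted from the reactant at its lowest located minimum, by 0.9 kcal/mol: the two values count as about the same. Going from the gas phase to the SMD (solvation model based on density) continuum model of toluene at B3LYP-D3(BJ)/def2-SVP, in electronic energy, moves the barrier, counted from the reactant at its lowest located minimum, by 0.6 kcal/mol: the two values count as about the same.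

Where does the step lead? The step closes with a reaction energy that comes to -42.8 kcal/mol in electronic energy between the minima at the two ends of the path at ωB97M-V/def2-TZVP//B3LYP-D3(BJ)/def2-SVP in the gas phase. The blind forecast of -36.0 kcal/mol for the reaction energy in electronic energy between the reactant and the product, each at its lowest located minimum at ωB97M-V/def2-TZVP//B3LYP-D3(BJ)/def2-SVP in the gas phase came out 5.4 kcal/mol too high.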